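At the reactant end of the path no bond has started to change, and the step as drawn is `O=C1C[C@@]2(C[C@H:9]3[CH:2]=[CH:1][C@@H:8]2[C:6](=O)[O:3]3)C(=O)O1>>O=[C:6]=[O:3].O=C1C[C@@]2(C[CH:9]=[CH:2][CH:1]=[CH:8]2)C(=O)O1`.

The step drawn here, read from left to right, is a retro-Diels-Alder loss of carbon dioxide from the bicyclic adduct of a 2-pyrone and an alkene.

What is the starting molecule? It is a single species, `O=C1C[C@@]2(C[C@H]3C=C[C@@H]2C(=O)O3)C(=O)O1`, with a six-membered all-carbon ring that holds one carbon-carbon double bond. A two-atom lactone bridge spans that ring from one side to the other. One carbon of the ring is a quaternary spiro centre, and this carbon also belongs to a five-membered cyclic anhydride.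

Where do the labelled atoms stand? C8 and C9 are the two bridgeheads, and each bears one hydrogen. C1 and C2 share the double bond and each bears one hydrogen; C1 is bonded to C8, and C2 is bonded to C9. C6 is the lactone carbonyl carbon, bonded to C8 and to O3. O3 is the lactone ring oxygen, and it joins C6 to C9.

What stands on or next to the reacting atoms? C8 is bonded directly to the spiro carbon. That carbon bears a carbonyl carbon of the anhydride, the methylene group of the anhydride and a methylene group of the six-membered ring. This ring methylene group is the neighbour of C9 and links it to the spiro carbon. C6 bears its carbonyl oxygen beside O3.

Which bonds break? There are two: C8-C6 breaks and C9-O3 breaks. These are the two bonds that tie the lactone bridge to the ring, so C6, O3 and the carbonyl oxygen leave as one unit, the carbon dioxide `O=C=O`.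

What becomes of the bonds between the reacting atoms that stay? O3-C6 rises to a double bond, which gives C6 two double bonds to oxygen. In the ring, C8-C1 rises to a double bond, C2-C9 rises to a double bond, and C1-C2 drops to a single bond.

What is left behind? The second product is `O=C1C[C@]2(C=CC=CC2)C(=O)O1`, a six-membered all-carbon ring with two conjugated double bonds. The spiro carbon, the anhydride and the ring methylene group pass into this product with their bonds as drawn.

How far a bond has come means the share that it has made of its change in Wiberg bond order between the path's two ends; energies are electronic, at B3LYP-D3(BJ)/def2-SVP, in the gas phase, counted from the minimum at the reactant end of the path.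

This step's barrier is 30.9 kcal/mol and its reaction energy -7.0 kcal/mol.

The saddle point in numbers: C8-C6 1.79 Å (bond order 0.59) and C9-O3 2.21 Å (bond order 0.25).

At the saddle point the two breaking bonds have come 54% of their way on the mean; its class, 246 steps computed alike, has a median of 54%, with eight of ten from 53% to 55%: this step lies at that median.

Up to a reaction energy of -9.5 kcal/mol, their median, these steps make up the more downhill half, with saddle points at a median of 54%; the other half at 54%: within a point of each other: in this class the two halves do not part; this step is of the less downhill half.

Three classes, computed alike and ordered by their median reaction energies, each with that median and, behind it, the median of how far the bonds have come at its saddle points: 69 steps of the kind a 1,3-dipolar cycloaddition of a nitrile oxide to a nitrile: -52.6 kcal/mol, 21%; this step's own class, 246 steps: -9.5 kcal/mol, 54%; 72 steps of the kind a [3,3]-sigmatropic shift of an allylic azide (Winstein rearrangement): +3.5 kcal/mol, 52%.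

In 0 of every 100 steps of this step's class the bond that stands in C8-C6's place is further along at the saddle point than the one in C9-O3's, in 100 the other way round; in 0 the two are level or no call can be made; in this step C9-O3 is the further along.

In this step's class the bonds have come within one point of the class's median in eight of ten or more of the steps: so much to allow for on a next step of the class.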